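Question: for the hydrogen shift `C1CC([CH2:3]/[CH:4]=[CH:6]\[CH:5]=[CH2:7])C1>>C1CC(/[CH:3]=[CH:4]\[CH:6]=[CH:5]/[CH3:7])C1`, how far does the barrier differ from one level of theory to another when all levels use one set of optimised structures?

Answer. The bonds come first. H3-C3 breaks and H3-C7 forms, so one hydrogen atom travels between the two ends of a chain of five carbon atoms, C3, C4, C6, C5 and C7. The double bonds move along with it. C3-C4 rises to a double bond, and C6-C5 rises to a double bond as well. C4-C6 drops to a single bond, and C5-C7 drops to a single bond. The reactant `[CH2:7]=[CH:5]/[CH:6]=[CH:4]\[CH2:3]C1CCC1` carries its terminal methylene group at C7 and its cyclobutyl group on C3. The product `[CH3:7]/[CH:5]=[CH:6]\[CH:4]=[CH:3]/C1CCC1` has a methyl group at C7, and its diene now begins at the carbon atom that bears the four-membered ring. That ring takes no part in the bond changes.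

The saddle point and the minima on both sides were optimised at B3LYP-D3(BJ)/def2-SVP in the gas phase. Every other level enters as a single point on those structures. Two things are open. What does going from the geometry's own level to each of the other levels do to the barrier? And how high is the barrier at each of them?

A convention is needed for the energies: unless something else is named, an energy here is an electronic energy at B3LYP-D3(BJ)/def2-SVP in the gas phase, and a barrier is counted from the reactant at its lowest located minimum.

The shifts are taken in the order of the level names, beginning with the two that share the name of the geometry's own functional. Set against B3LYP-D3(BJ)/def2-SVP, B3LYP/6-31G(d)//B3LYP-D3(BJ)/def2-SVP raises the barrier, counted from the reactant at its lowest located minimum, by 3.0 kcal/mol, both in electronic energy in the gas phase (this shift includes the effect of dropping the dispersion correction). Next in line, set against B3LYP-D3(BJ)/def2-SVP, B3LYP/def2-SVP//B3LYP-D3(BJ)/def2-SVP raises the barrier, counted from the reactant at its lowest located minimum, by 1.9 kcal/mol, both in electronic energy in the gas phase. Then comes the one level of the Minnesota family: set against B3LYP-D3(BJ)/def2-SVP, M06-2X/def2-TZVP//B3LYP-D3(BJ)/def2-SVP raises the barrier, counted from the reactant at its lowest located minimum, by 3.0 kcal/mol, both in electronic energy in the gas phase. Two levels of the range-separated kind remain. For the one with the triple-zeta basis set, set against B3LYP-D3(BJ)/def2-SVP, ωB97X-D/6-311+G(d,p)//B3LYP-D3(BJ)/def2-SVP raises the barrier, counted from the reactant at its lowest located minimum, by 2.9 kcal/mol, both in electronic energy in the gas phase. For the other, set against B3LYP-D3(BJ)/def2-SVP, ωB97X-D/def2-SVP//B3LYP-D3(BJ)/def2-SVP raises the barrier, counted from the reactant at its lowest located minimum, by 1.9 kcal/mol, both in electronic energy in the gas phase.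

Now the barriers themselves. The reference value, at the level of the geometry, is a barrier of 36.5 kcal/mol in electronic energy above the reactant at its lowest located minimum at B3LYP-D3(BJ)/def2-SVP in the gas phase. Listed level by level, on the geometries optimised at B3LYP-D3(BJ)/def2-SVP, the saddle point's and those of the minima on both sides, the barrier in electronic energy above the reactant at its lowest located minimum in the gas phase comes to 36.5 kcal/mol at B3LYP-D3(BJ)/def2-SVP, 39.5 kcal/mol at B3LYP/6-31G(d), 38.4 kcal/mol at B3LYP/def2-SVP, 39.6 kcal/mol at M06-2X/def2-TZVP, 39.5 kcal/mol at ωB97X-D/6-311+G(d,p) and 38.4 kcal/mol at ωB97X-D/def2-SVP.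

The reaction energies close the answer, and three of them are given. The geometry's own level yields a reaction energy in electronic energy between the separate, relaxed molecules of the two sides at B3LYP-D3(BJ)/def2-SVP in the gas phase that comes to -2.1 kcal/mol. The single points of the first of the other levels lead to a reaction energy in electronic energy between the separate, relaxed molecules of the two sides at B3LYP/6-31G(d)//B3LYP-D3(BJ)/def2-SVP in the gas phase that comes to -3.2 kcal/mol. For the Minnesota level the calculation has a reaction energy in electronic energy between the separate, relaxed molecules of the two sides at M06-2X/def2-TZVP//B3LYP-D3(BJ)/def2-SVP in the gas phase that comes to -1.4 kcal/mol.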